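Of the two new carbon-carbon bonds on this board, which one gets going ahead of the other? Let us put the step up: `O=[C:1]=[C:7](F)F.CO[C:9]#[C:6]C(F)(F)F>>CO[C:9]1=[C:6](C(F)(F)F)[C:7](F)(F)[C:1]1=O`. As drawn, from left to right, this step is a [2+2] cycloaddition of a ketene with an alkyne to a cyclobutenone. Partner A is `O=[C:1]=[C:7](F)F`, which bears C1 and C7, and partner B is `CO[C:9]#[C:6]C(F)(F)F`, which bears C6 and C9.

We read the labels off the drawing. C1 carries the oxygen and is doubly bonded to C7, which carries two fluorines. C9 carries the methoxy group, C6 carries the trifluoromethyl group, and these two carbons are triply bonded to each other. Two bonds form, C7-C6 and C1-C9. In the same step C7-C1 drops to a single bond and C9-C6 drops to a double bond. Two questions stand open for us. Do the new bonds grow at one pace, or does one run ahead? And which partner hands electrons to the other?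

We turn to the saddle point. The optimised structure there has lengths of 2.78 Å for C7-C6 and 1.98 Å for C1-C9 at the transition state. To follow each bond we need a yardstick: the bond orders are of Wiberg's kind, in the IAO basis and the charges are IAO charges, at B3LYP-D3(BJ)/def2-SVP. On that scale, the bond order of C7-C6 at the transition state, 0.09, is smaller than that of C1-C9, 0.31. Measured against the whole path, C1-C9 stands at 32% of its change in bond order at the transition state, and C7-C6 stands at 9% of its change in bond order. As for the sequence, along the path C1-C9 changes before C7-C6. What shape does the path take? The path runs in two stages through a single transition state, with no minimum between them. And where along it does the saddle point lie? The saddle point is early. Who has passed electrons to whom by this point? Partner B has given up 0.13 e of charge at the transition state, and partner A has taken up 0.13 e of charge at the transition state.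

Now we come to the height. Unless the sentence names something else, read every energy as electronic energy at ωB97M-V/def2-TZVP on geometries from B3LYP-D3(BJ)/def2-SVP in the gas phase and every barrier as measured from the separated molecules. In the calculation, reaching the saddle point costs a barrier of 12.2 kcal/mol at ωB97M-V/def2-TZVP//B3LYP-D3(BJ)/def2-SVP in the gas phase, in electronic energy, above the separated molecules. What does it take to bend each partner into its shape at the saddle point? The 13.0 kcal/mol of electronic energy to distort partner A, the 4.3 kcal/mol of electronic energy to distort partner B and the electronic interaction energy of -9.9 kcal/mol between them add up to the barrier of 7.4 kcal/mol in electronic energy above the separated molecules at B3LYP-D3(BJ)/def2-SVP in the gas phase. And where does the step end? The calculation closes it with a -83.6 kcal/mol reaction energy at ωB97M-V/def2-TZVP//B3LYP-D3(BJ)/def2-SVP in the gas phase, in electronic energy, between the separate, relaxed molecules of the two sides.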